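`[CH2:2]=[N+:6]=[N-:7].O=[N+]([O-])c1cccc([C:1]#[CH:3])c1`

The ring of atoms in which the bonds change has five members, C1, C3, N7, N6 and C2, and it comes from this reaction as drawn: `[CH2:2]=[N+:6]=[N-:7].O=[N+]([O-])c1cccc([C:1]#[CH:3])c1>>O=[N+]([O-])c1cccc([C:1]2=[CH:3][N:7]=[N:6][CH2:2]2)c1`.

The step drawn here, read from left to right, is a 1,3-dipolar cycloaddition of a diazo compound to an alkyne.

What stands on the left? One molecule is diazomethane, `[CH2:2]=[N+:6]=[N-:7]`, a chain of C2, N6 and N7 with a formal positive charge on N6 and a formal negative charge on N7. The other is the terminal alkyne `[CH:3]#[C:1]c1cccc([N+](=O)[O-])c1`, whose triple bond joins C1 and C3.

What sits at the carbons that react? C2 carries two hydrogens and C3 carries one. C1 carries a benzene ring, and that ring bears a nitro group meta to C1.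

What stands on the right? There is one molecule, `O=[N+]([O-])c1cccc(C2=CN=NC2)c1`, a ring with its two nitrogens next to each other.

Which bonds are new? Two bonds form. C2-C1 joins the diazo carbon to the alkyne carbon that carries the benzene ring. N7-C3 joins the end nitrogen to the alkyne carbon that carries the hydrogen. No drawn bond breaks.

Which bonds keep their atoms but change in the drawing? C2-N6 drops to a single bond. C1-C3 is triple on the left and double on the right. The formal charges on N6 and N7 are gone on the right.

In this class two molecules become one; for both reaction energies the reactant side's energy is taken off the product side's: a difference between the separate, relaxed molecules of the two sides; the geometries, the harmonic frequencies and the energies all come from one level, B3LYP-D3(BJ)/def2-SVP in the gas phase. This step's reaction energy is -55.0 kcal/mol in electronic energy and -49.6 kcal/mol with zero-point energy: a correction of +5.4 kcal/mol. Zero-point energy is what vibrations hold even at absolute zero; one molecule made from two has more vibrations than the two had together. Over all 22,029 computed steps in which two molecules become one, whatever their class, none larger than 28 non-hydrogen atoms, +4.5 kcal/mol is the median correction, and from +3.4 kcal/mol to +5.6 kcal/mol lie four in five; so a step of no known class is estimated by its electronic reaction energy plus 4.5 kcal/mol, with 1.1 kcal/mol as the margin. That count is mostly of cycloadditions, though, and a whole class of any kind can lie outside its margin. In this one class 479 steps are counted: median correction +4.5 kcal/mol, four fifths of them between +3.7 kcal/mol and +5.4 kcal/mol; this step's own correction lies at the upper end of that range. The reaction energy with zero-point energy of a further step of this class is estimated by its electronic reaction energy plus 4.5 kcal/mol, the margin being 0.9 kcal/mol (how far that range reaches from its median); both margins are on the correction between the two kinds of energy, neither on the level's own error. Worked on this step, the rule by the count of molecules gives -50.5 kcal/mol; computed: -49.6 kcal/mol; 0.9 kcal/mol apart, inside the count's margin of 1.1 kcal/mol. With the class known, -55.0 kcal/mol plus 4.5 kcal/mol comes to -50.5 kcal/mol, which leaves 0.9 kcal/mol to the computed -49.6 kcal/mol, inside the class's margin of 0.9 kcal/mol; of the two rules neither lands nearer.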